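Which bonds have to be made and broken in `O=Cc1cccc([C:8]#[N+:5][S-:7])c1.CO[CH:4]=[CH2:1]>>CO[C@@H:4]1[S:7][N:5]=[C:8](c2cccc(C=O)c2)[CH2:1]1`, and what barrier does the calculation give for the step?

The step drawn here, read from left to right, is a 1,3-dipolar cycloaddition of a nitrile sulfide to an alkene.

Two bonds have to be made, C8-C1 and S7-C4, and none has to be broken outright. Two further bonds change their order as drawn: C8-N5, a triple bond in the reactant, becomes a double bond, and C1-C4 drops to a single bond.

Now take the two partners one at a time. `O=Cc1cccc([C:8]#[N+:5][S-:7])c1` is a benzene ring with two groups in meta positions: an aldehyde group, drawn unchanged on both sides of the arrow, and the nitrile sulfide chain. That chain runs from C8 through N5 to S7. C8 is bonded to the benzene ring and joined to N5 by the triple bond; N5 carries a formal positive charge and S7 a formal negative charge. The other partner, `[CH2:1]=[CH:4]OC`, is methyl vinyl ether. Its double bond joins C1, a methylene end with two hydrogens, to C4, which bears one hydrogen and the methoxy group. So C8 of the chain bonds to the methylene end, and S7 bonds to the carbon with the methoxy group.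

What is new in `CO[C@H:4]1[CH2:1][C:8](c2cccc(C=O)c2)=[N:5][S:7]1` is a five-membered ring of three carbons, one nitrogen and one sulfur, and the formal charges are gone. C4 now bears S7, C1, the methoxy group and one hydrogen, and it is drawn as a stereocentre. C8 now bears C1 and the benzene ring, with its double bond to N5.

Gas phase, electronic energies, barriers from the separated molecules; the geometries come from B3LYP-D3(BJ)/def2-SVP. This step's barrier is 2.9 kcal/mol at B3LYP-D3(BJ)/def2-SVP and 5.4 kcal/mol at B3LYP-D3(BJ)/def2-TZVP: it moves by +2.5 kcal/mol. Its class, 453 steps computed alike, has a median of +3.0 kcal/mol for that change, with eight of ten from +2.2 kcal/mol to +4.1 kcal/mol: this step lies inside that span. For a next step of this class computed alike: add the class's median to the barrier at B3LYP-D3(BJ)/def2-SVP and allow for 1.1 kcal/mol: so near the sum came to the barrier at B3LYP-D3(BJ)/def2-TZVP in eight of ten or more of these steps. Held against this step: the sum, 5.9 kcal/mol, lies 0.5 kcal/mol from the barrier at B3LYP-D3(BJ)/def2-TZVP, 5.4 kcal/mol: inside the allowance.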